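`CC[C:5]#[N+:8][CH2-:2].Br[C:6]#[CH:1]`

Look at the two partners as drawn before anything else. On one side an ethyl group sits on C5, and N8 next to it carries the formal positive charge. C2 beyond N8 is a methylene end with the formal negative charge. On the other side a bromine sits on C6 and a hydrogen on C1. Written out, the whole step is `CC[C:5]#[N+:8][CH2-:2].Br[C:6]#[CH:1]>>CC[C:5]1=[N:8][CH2:2][C:6](Br)=[CH:1]1`. The step drawn here, read from left to right, is a 1,3-dipolar cycloaddition of a nitrile ylide to an alkyne. What has to change? Two bonds must form, C5-C1 and C2-C6, and the drawing takes both C1-C6 and C5-N8 from a triple to a double bond. The product has a five-membered ring.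

What would a forecaster say, seeing only these structures? The forecaster reasoned that the ylide was a strongly nucleophilic dipole of high energy with a small gap to the empty orbitals of its partner. It reasoned that the bromine on C6 would lower the empty orbital of the alkyne, and it thought that the ethyl group on C5 would shrink the gap further. So the addition should be easy. The forecaster argued that two pi bonds would be traded for two strong carbon-carbon sigma bonds. It judged the ylide to be intrinsically unstable, and it concluded that the step should release energy.

How high is the climb, then? Unless something else is named, an energy here is an electronic energy at ωB97M-V/def2-TZVP on geometries from B3LYP-D3(BJ)/def2-SVP in the gas phase and a barrier is counted from the separated molecules. The calculation finds a barrier that comes to 6.5 kcal/mol in electronic energy above the separated molecules at ωB97M-V/def2-TZVP//B3LYP-D3(BJ)/def2-SVP in the gas phase. The blind forecast of 9.0 kcal/mol for the barrier in electronic energy above the separated molecules at ωB97M-V/def2-TZVP//B3LYP-D3(BJ)/def2-SVP in the gas phase lies 2.5 kcal/mol over the calculated value.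

Now keep the geometries and change the level. The barrier in electronic energy above the separated molecules in the gas phase, always with the saddle point and the minima on both sides as optimised at B3LYP-D3(BJ)/def2-SVP, comes to 4.1 kcal/mol at B3LYP-D3(BJ)/def2-SVP, 7.5 kcal/mol at B3LYP/6-31G(d), 6.4 kcal/mol at ωB97X-D/def2-SVP and 6.5 kcal/mol at ωB97M-V/def2-TZVP. Seen from the geometry's own level, going from B3LYP-D3(BJ)/def2-SVP to B3LYP/6-31G(d)//B3LYP-D3(BJ)/def2-SVP, in electronic energy in the gas phase, raises the barrier, counted from the separated molecules, by 3.4 kcal/mol. Going from B3LYP-D3(BJ)/def2-SVP to ωB97X-D/def2-SVP//B3LYP-D3(BJ)/def2-SVP, in electronic energy in the gas phase, raises the barrier, counted from the separated molecules, by 2.3 kcal/mol.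

Where does the step lead? The path ends with a reaction energy of -99.9 kcal/mol in electronic energy between the minima at the two ends of the path at ωB97M-V/def2-TZVP//B3LYP-D3(BJ)/def2-SVP in the gas phase. The geometry's own level gives a reaction energy of -95.7 kcal/mol in electronic energy between the minima at the two ends of the path at B3LYP-D3(BJ)/def2-SVP in the gas phase. The separated molecules give a reaction energy of -104.0 kcal/mol in electronic energy between the separate, relaxed molecules of the two sides at ωB97M-V/def2-TZVP//B3LYP-D3(BJ)/def2-SVP in the gas phase. The blind forecast of -68.0 kcal/mol for the reaction energy in electronic energy between the separate, relaxed molecules of the two sides at ωB97M-V/def2-TZVP//B3LYP-D3(BJ)/def2-SVP in the gas phase lies 36.0 kcal/mol over the calculated value.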